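`[H]/N=[C:6](/NN)[C:8](=[O:4])[NH:5]C`

N5-C6 has to form. C8-C6 and N5-C8 have to break. The reaction as drawn is `[H]/N=[C:6](/NN)[C:8](=[O:4])[NH:5]C>>[O+:4]#[C-:8].[H]/N=[C:6](/NN)[NH:5]C`. In this step a carbon-nitrogen bond forms, a carbon-carbon bond breaks, a carbon-nitrogen bond breaks and a carbon-oxygen double bond becomes a triple bond; the steps of its class, steps that start from one molecule, taken from a public data set and computed anew, all share this pattern of bonds between the same elements. The class takes in which changing bonds share an atom and leaves out all else in a structure; in size the members go up to 10 non-hydrogen atoms.

The reactant is one open-chain molecule built around two bonded carbons, C6 and C8. C6 carries a double bond to an imine nitrogen that bears one hydrogen, a single bond to the inner nitrogen of a hydrazine unit, and a single bond to C8. C8 is the carbonyl carbon of an amide: it holds O4 by a double bond and N5 by a single bond. N5 bears one hydrogen and a methyl group. No atom of the reactant carries a formal charge as drawn.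

C8-C6 breaks and N5-C8 breaks, and C8 leaves with O4 as carbon monoxide. C8-O4 rises to a triple bond, and the drawing of that product puts a formal plus charge on O4 and a formal minus charge on C8. N5-C6 is the new bond of the second product, a guanidine: C6 now bears three nitrogens, and N5 bears C6, the methyl group and one hydrogen. At the saddle point three of the four labelled atoms form a ring, and the other one lies outside it.

Both barriers count from the minimum at the reactant end of the path, at B3LYP-D3(BJ)/def2-SVP, with geometries and harmonic frequencies of that level, as an ideal gas at 298.15 K and 1 atm; in this class one molecule passes through the saddle point. Zero-point energy, thermal enthalpy and entropy all change on the way up; the first two changes, and minus the temperature times the third, make the electronic barrier a free energy of activation. This step's barrier is 84.9 kcal/mol in electronic energy and 81.9 kcal/mol in free energy: a correction of -3.0 kcal/mol. In the 61 steps counted for this class the median correction is -2.4 kcal/mol, four in five from -3.4 kcal/mol to -1.4 kcal/mol; this step's correction lies inside that range. For a further step of the class: its electronic barrier less 2.4 kcal/mol, margin 1.0 kcal/mol: enough in at least four of five counted steps. On this step the rule predicts 82.5 kcal/mol, the calculation finds 81.9 kcal/mol, 0.6 kcal/mol away, inside the margin.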